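`C[CH:3](O)[CH2:1][CH:4]=[N+:8]=[CH-:2]`

The reacting carbon C3 carries a methyl group, a hydroxyl group and one hydrogen, and its neighbour C1 is a methylene carbon bonded to C4. The step as drawn is `C[CH:3](O)[CH2:1][CH:4]=[N+:8]=[CH-:2]>>C[CH:3](O)/[CH:2]=[N:8]\[CH:4]=[CH2:1]`. In this step a carbon-carbon bond forms, a carbon-carbon bond breaks, a carbon-carbon single bond becomes a double bond and a carbon-nitrogen double bond becomes a single bond; the steps of its class, steps that start from one molecule, taken from a public data set and computed anew, all share this pattern of bonds between the same elements. Membership goes by the changing bonds and by which of them share an atom, not by what else the molecule bears; the largest member has 9 non-hydrogen atoms.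

What stands at the other end of the reactant? C4 bears one hydrogen and has a double bond to N8. N8 has a second double bond, to the terminal carbon C2, which also bears one hydrogen. N8 carries a positive formal charge and C2 a negative one, and the molecule as a whole is neutral.

Which bonds change between these atoms? C3-C1 breaks and C3-C2 forms, so the carbon with the methyl and hydroxyl groups passes from C1 to C2 in the same step. C4-C1 rises to a double bond, and C4-N8 drops to a single bond.

What is new in the product? It is a neutral imine in which N8 bears a vinyl group made of C4 and C1, with C1 now a terminal methylene carbon. C2 now carries C3, and no formal charge remains.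

Electronic energies in the gas phase, barriers from the minimum at the reactant end of the path; both levels on geometries from B3LYP-D3(BJ)/def2-SVP. From M06-2X/def2-TZVP to ωB97M-V/def2-TZVP this step's barrier goes from 63.7 kcal/mol to 62.1 kcal/mol: by -1.6 kcal/mol. In its class, 38 steps computed alike, the same change comes to -1.1 kcal/mol in the median and to between -2.1 kcal/mol and -0.3 kcal/mol in eight of ten: this step lies inside that span. For a next step of this class computed alike, add the class's median to its barrier at M06-2X/def2-TZVP and allow 1.0 kcal/mol either way for the barrier at ωB97M-V/def2-TZVP: of the steps counted, eight of ten or more bear that out. With nothing added this step's barriers at M06-2X/def2-TZVP and at ωB97M-V/def2-TZVP lie 1.6 kcal/mol apart; adding the median gives 62.6 kcal/mol and leaves 0.5 kcal/mol: within the allowance. This step belongs to the 38 steps counted.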